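How high is the barrier of the following step, and what does each quoted value of it mean? The reaction as drawn is `CC(C)/[CH:1]=[S+:4]/[O-:8].CC(C)[C:9]#[CH:3]>>CC(C)[C@@H:1]1[S:4][O:8][C:9](C(C)C)=[CH:3]1`. An isopropyl group sits on C1 of the sulfine, C1 is doubly bonded to S4, and S4 carries O8. A second isopropyl group sits on C9 of the alkyne, while C3 is the terminal carbon and bears a hydrogen. As drawn, from left to right, this step is a 1,3-dipolar cycloaddition of a sulfine (a thiocarbonyl oxide) to an alkyne. C1-C3 and O8-C9 form, and C1-S4 drops to a single bond. The product ring is five-membered and holds C1, S4, O8, C9 and C3, with a double bond between the former alkyne carbons.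

The forecaster judged that neither partner was strongly activated. It expected a barrier on the higher side because the alkyne was unactivated and the distortion of the sulfine would cost energy. The forecaster pictured a weak carbon-sulfur pi bond and an alkyne pi bond traded for a carbon-carbon and a carbon-oxygen sigma bond. It assumed that the weak sulfur-oxygen single bond would be retained, and it concluded that the step would be clearly downhill.

Barriers are counted from the separated molecules; unless something else is named they are given in electronic energy, in the gas phase, at ωB97M-V/def2-TZVP//B3LYP-D3(BJ)/def2-SVP. The calculation arrives at a barrier of 19.9 kcal/mol in electronic energy above the separated molecules at ωB97M-V/def2-TZVP//B3LYP-D3(BJ)/def2-SVP in the gas phase. On the height of this saddle point, the blind forecast of 24.0 kcal/mol for the barrier in electronic energy above the separated molecules at ωB97M-V/def2-TZVP//B3LYP-D3(BJ)/def2-SVP in the gas phase lies 4.1 kcal/mol over the calculated value.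

Zero-point energy brings a barrier of 20.8 kcal/mol in electronic energy with zero-point energy above the separated molecules at ωB97M-V/def2-TZVP//B3LYP-D3(BJ)/def2-SVP in the gas phase. Enthalpy comes next, with a barrier of 20.4 kcal/mol in enthalpy above the separated molecules at ωB97M-V/def2-TZVP//B3LYP-D3(BJ)/def2-SVP in the gas phase. Going from electronic energy to free energy (harmonic, 1 atm) at B3LYP-D3(BJ)/def2-SVP in the gas phase raises the barrier, counted from the separated molecules, by 13.6 kcal/mol. The resulting figure is a barrier of 33.5 kcal/mol in free energy (harmonic, 1 atm) above the separated molecules at ωB97M-V/def2-TZVP//B3LYP-D3(BJ)/def2-SVP in the gas phase. The treatment of low modes after Grimme places each vibration's entropy between that of a harmonic oscillator and that of a free rotor, the closer to the rotor the softer the vibration, while zero-point energy and enthalpy stay harmonic. With that treatment the step has a barrier of 34.3 kcal/mol in free energy (low modes after Grimme, 1 atm) above the separated molecules at ωB97M-V/def2-TZVP//B3LYP-D3(BJ)/def2-SVP in the gas phase. The change of standard state gives a barrier of 31.6 kcal/mol in free energy (harmonic, 1 M) above the separated molecules at ωB97M-V/def2-TZVP//B3LYP-D3(BJ)/def2-SVP in the gas phase. For the Grimme treatment, the same change gives a barrier of 32.4 kcal/mol in free energy (low modes after Grimme, 1 M) above the separated molecules at ωB97M-V/def2-TZVP//B3LYP-D3(BJ)/def2-SVP in the gas phase.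

The path ends with a reaction energy in electronic energy between the minima at the two ends of the path at ωB97M-V/def2-TZVP//B3LYP-D3(BJ)/def2-SVP in the gas phase that comes to -50.9 kcal/mol. The geometry level has a reaction energy in electronic energy between the minima at the two ends of the path at B3LYP-D3(BJ)/def2-SVP in the gas phase that comes to -61.0 kcal/mol. The separated species have a reaction energy in electronic energy between the separate, relaxed molecules of the two sides at ωB97M-V/def2-TZVP//B3LYP-D3(BJ)/def2-SVP in the gas phase that comes to -55.0 kcal/mol. The blind forecast of -30.0 kcal/mol for the reaction energy in electronic energy between the separate, relaxed molecules of the two sides at ωB97M-V/def2-TZVP//B3LYP-D3(BJ)/def2-SVP in the gas phase lies 25.0 kcal/mol over the calculated value.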